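`Brc1ccc([S@:8]([S:9][CH3:2])=[O:6])cc1>>[CH2:2]=[S:9].Brc1ccc([S:8][OH:6])cc1`

`Clc1ccccc1[S@:8]([S:9][CH3:2])=[O:6]>>[CH2:2]=[S:9].Clc1ccccc1[S:8][OH:6]`

Taken from left to right as drawn, each of the two reactions is a syn elimination of a thiosulfinate over five centres, giving a thiocarbonyl compound and a sulfenic acid.

The single change between the two structures is the aryl group on S8: the 4-bromophenyl member carries a 4-bromophenyl group there, the 2-chlorophenyl member a 2-chlorophenyl group. On the left-hand side of each reaction stands one molecule, a thiosulfinate in which the methyl carbon C2 is bonded to S9, S9 to S8, and S8 to the aryl ring and, by a double bond, to O6; H2 is one of the hydrogens on C2. On the right-hand side stand two molecules: a thiocarbonyl compound with C2 doubly bonded to S9, and a sulfenic acid in which S8 bears the aryl ring and O6, and O6 bears the former H2. The right-hand side has a new H2-O6 bond; the H2-C2 and S9-S8 bonds are gone. C2-S9 rises to a double bond, and S8-O6 drops to a single bond. On both sides the varied group sits directly on S8, an atom whose bonds change, and on the right-hand side it belongs to the sulfenic acid. Within the group, the chlorine of the 2-chlorophenyl member stands on the ring carbon next to the one bonded to S8, and the bromine of the 4-bromophenyl member on the ring carbon opposite that one.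

Gas phase and electronic energy are common to the four reaction energies; at neither level is a structure relaxed again: reactants and products stand as optimised at B3LYP-D3(BJ)/def2-SVP; both reaction energies are defined alike: the difference between the separate, relaxed molecules of the two sides, with the left-hand side subtracted; lower means further towards the negative; at 1.0 kcal/mol or less apart, two reaction energies are too close to call. At B3LYP/def2-SVP the reaction energy of the 4-bromophenyl member is 13.8 kcal/mol and that of the 2-chlorophenyl member 12.5 kcal/mol: the 2-chlorophenyl member is lower in reaction energy by 1.3 kcal/mol. The 4-bromophenyl member's reaction energy at B3LYP-D3(BJ)/def2-SVP amounts to 20.7 kcal/mol, the 2-chlorophenyl member's to 19.9 kcal/mol; with a difference of 0.8 kcal/mol no lower member is named. On paper, the 2-chlorophenyl member's reaction forwards and the 4-bromophenyl member's backwards add up to an exchange, whose energy is the 2-chlorophenyl member's reaction energy less the 4-bromophenyl member's. The shifts from B3LYP/def2-SVP to B3LYP-D3(BJ)/def2-SVP are +6.9 kcal/mol (the 4-bromophenyl member) and +7.4 kcal/mol (the 2-chlorophenyl member); that takes the difference from -1.3 kcal/mol to -0.8 kcal/mol: a change of 0.5 kcal/mol. For this class the count runs over 82 pairs, which draw on 64 reactions: a reaction energy shifts by 7.0 kcal/mol in the median, a difference by 0.5 kcal/mol (sizes only); eight in ten differences change by 1.0 kcal/mol at most; a lower member can be named at B3LYP/def2-SVP in 66 pairs: at B3LYP-D3(BJ)/def2-SVP the same member is lower in 62, the other in none, and the call is too close in 4; this pair was itself counted for the class. Given a further pair from this class, carry the difference at B3LYP/def2-SVP over unchanged; eight times out of ten the difference at B3LYP-D3(BJ)/def2-SVP lies within 1.0 kcal/mol of that; the lower member stays the lower in 62 of 66 pairs that can be ranked; for a single reaction energy the median shift is 7.0 kcal/mol: at least twice a difference's 0.5 kcal/mol; whether either level is right in itself, these counts do not say. Carried over unchanged, this pair's difference would be off by 0.5 kcal/mol, within the 1.0 kcal/mol allowed; at B3LYP/def2-SVP the lower reaction energy belongs to the 2-chlorophenyl member; at B3LYP-D3(BJ)/def2-SVP the call is too close.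

How often such an estimate holds was counted on some computed cases of the class; for further cases it may hold less often.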